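Read as drawn, `C[N:5]=[N+:2]=[N-:8].Fc1ccc(C[C:3]#[CH:7])cc1>>C[n:5]1[n:2][n:8][c:3](Cc2ccc(F)cc2)[cH:7]1` puts a methyl group on N5 of the azide, the nitrogen at one end of the chain N5, N2, N8. N2 at the centre carries the formal positive charge, and N8 at the other end carries the formal negative charge and no substituent. The second molecule is a terminal alkyne: C7 bears a hydrogen, and C3 bears a methylene group, which links the triple bond to a benzene ring with fluorine at the opposite ring position. The two molecules join end to end. N5-C7 forms, tying the methyl-bearing nitrogen to the hydrogen-bearing carbon, and N8-C3 forms, tying the unsubstituted nitrogen to the carbon next to the methylene group. No bond breaks as drawn. The triple bond between C3 and C7 and the double bonds of the azide chain give way to the bonding of a neutral ring of five atoms, three nitrogens and two carbons, in which N5 bears the methyl group, C3 the methylene group and C7 its hydrogen, while N2 and N8 bear no substituent.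

A card (the numbers of one class's reactions, counted together) of this reaction's class rests on 37 reactions that we have computed ourselves; each is, as drawn, a 1,3-dipolar cycloaddition of an azide to an alkyne; without exception they pair an azide with a terminal alkyne; of each the card counts the path that bonds the substituted carbon of the alkyne to the terminal nitrogen of the azide. The card's reactions differ from one another in the group on the azide's nitrogen and the group on the methylene carbon beside a terminal triple bond; in all else that is drawn they are alike. A barrier counts from the separated molecules; all energies are electronic, at ωB97M-V/def2-TZVP//B3LYP-D3(BJ)/def2-SVP in the gas phase. 19.4 kcal/mol is the card's median barrier, and 17.6 kcal/mol to 20.5 kcal/mol holds eight of ten of its barriers. For a member left out, the estimate by the others' median lies 0.8 kcal/mol from its calculated barrier on the mean; it comes within two kcal/mol for 89% of the members. Left out in its turn, this reaction is given 19.4 kcal/mol. Calculated, this reaction's barrier is 20.1 kcal/mol. Against the card's middle eight tenths this barrier lies inside the span. At 0.7 kcal/mol too low, the estimate's miss is about as large as the card's mean error of 0.8 kcal/mol. At the saddle point, eight of ten of the card's reactions show N5-C7 at 2.15 Å to 2.21 Å; estimate 2.18 Å, calculation 2.18 Å; eight of ten of the card's reactions show N8-C3 at 2.17 Å to 2.24 Å; estimate 2.20 Å, calculation 2.20 Å. Estimate and calculation alike have the two forming bonds equally long to within 0.03 Å.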